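Question: for `N/[CH:3]=[CH:8]\N[CH2:6][O:2]O>>N[C@@H:3]([O:2]O)[C@@H:8]1N[CH2:6]1`, what do the structures lead a forecaster to say about the barrier, the lengths of the forming bonds and the place of the transition state, and what does the calculation give?

The forecaster thought of a shift of the hydroperoxy group across the carbon-carbon double bond, joined to a ring closure. The drawn structures say this much. In the reactant `N/[CH:3]=[CH:8]\N[CH2:6][O:2]O` the oxygen O2 is bonded to the methylene carbon C6, and C3 and C8 share a double bond. In the product `N[C@@H:3]([O:2]O)[C@@H:8]1N[CH2:6]1` O2 sits on C3, and C6 is bonded to C8. Three bonds are therefore made or unmade: C6-O2 breaks, C3-O2 forms, and C6-C8 forms. The new carbon-carbon bond closes a ring of three atoms, made of C8, C6 and the nitrogen between them. The double bond C8-C3 drops to a single bond. The reacting atoms C6, O2, C3 and C8 make up a ring of four atoms at the saddle point.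

The forecaster reasoned that the amino group on C3 would push its lone pair into the double bond. It reasoned that the departing oxygen would be drawn to C3, and that C6 would turn electrophilic and be caught by C8. The forecaster judged that the bridging nitrogen would keep the two carbons close, but that the small ring should be costly to build. It thought that a peroxide oxygen would migrate poorly and that the cyclic shift would find no special electronic help, so it expected a high barrier. For the geometry, the forecaster pictured the old carbon-oxygen bond as largely gone and expected the new carbon-oxygen bond to be long. It expected the carbon-carbon contact to be somewhat longer than that, since it thought that such bonds form at greater distance. The forecaster concluded that the transition state would be central, because it pictured one bond mostly gone and both new bonds partly developed.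

Now the calculation, beginning with the geometry of the saddle point. The calculation gives 1.88 Å for C6-C8 and 2.19 Å for C3-O2 and 2.21 Å for C6-O2 at the transition state. On the two carbon-oxygen distances: C3-O2 at the transition state, 2.19 Å, and C6-O2, 2.21 Å, are about the same.

A convention comes next: by bond order is meant the Wiberg bond order in the IAO basis, by charge the IAO charge, at B3LYP-D3(BJ)/def2-SVP on the data set's geometries. For the breaking bond the calculation gives a bond order of 0.35 for C6-O2 at the transition state, and C6-O2 has made 62% of its change in bond order. For the two forming bonds: C6-C8 has made 47% of its change in bond order, and C3-O2 has made 27% of its change in bond order. On their bond orders: the bond order of C6-C8 at the transition state, 0.46, is larger than that of C3-O2, 0.26. The former double bond appears with a bond order of 1.40 for C8-C3 at the transition state. Over the ring: the three forming and breaking bonds have made 45% of their change in bond order on average. The migrating oxygen appears as O2 with a charge of -0.43 e, and the carbon that receives it as C3 with a charge of 0.04 e.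

The energies need their convention too: the level is B3LYP-D3/TZVP in the gas phase and the energies are given in electronic energy, unless something else is named; a barrier is counted from the reactant as the data set optimised it on its own. The energies are the RGD1 data set's own, at B3LYP-D3/TZVP; the set assigned the saddle point to this reaction with a trained classifier and reports no path followed from it at a DFT level; bond orders and charges are ours, at B3LYP-D3(BJ)/def2-SVP on the data set's geometries. For the forward direction the calculation gives a barrier in electronic energy at B3LYP-D3/TZVP in the gas phase (above the reactant as the data set optimised it on its own) that comes to 76.0 kcal/mol. Between the two sides it gives a 14.4 kcal/mol reaction energy in electronic energy at B3LYP-D3/TZVP in the gas phase (between the molecules of the two sides, each as the data set optimised it on its own). For the way back it gives a 61.6 kcal/mol reverse barrier in electronic energy at B3LYP-D3/TZVP in the gas phase (above the product as the data set optimised it on its own).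

The verdicts come item by item. On the carbon-carbon distance: the blind forecast of 2.15 Å for C6-C8 at the transition state came out 0.27 Å too long. On the new carbon-oxygen distance: the forecast of 2.00 Å for C3-O2 came out 0.19 Å too short. On the place of the saddle point: the blind forecast that the transition state would be central holds: the saddle point is central. On the barrier: the blind forecast of 40.0 kcal/mol for the barrier in electronic energy at B3LYP-D3/TZVP in the gas phase (above the reactant as the data set optimised it on its own) came out 36.0 kcal/mol too low.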